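In `C[C:8](=O)/[C:9](N)=[C:7](/N)[OH:4]>>C[C:8](=O)[OH:4].N[C:7]#[C:9]N`, C8-O4 forms, C9-C8 breaks and C7-O4 breaks. A carbon-oxygen bond forms, a carbon-carbon bond breaks, a carbon-oxygen bond breaks and a carbon-carbon double bond becomes a triple bond: this pattern the step shares with the other members of its class, steps that start from one molecule, all from a public data set, all recomputed alike. Of a structure only the changing bonds, and which of them have an atom in common, decide on membership; 10 non-hydrogen atoms is the largest member's size. The reactant is an open chain whose one carbon-carbon double bond is C7-C9. C7 carries an amino group and the hydroxyl oxygen O4. C9 carries the second amino group and C8, the carbonyl carbon of an acetyl group, which bears a methyl group and a doubly bonded oxygen. O4 and C8 stand on the two ends of the C7-C9 double bond, with no bond between them in the drawing. Both bonds that break end at a carbon of that double bond, C9-C8 at C9 and C7-O4 at C7. At the saddle point the reacting atoms form a ring of four atoms: C7, C9, C8 and O4. New in the products are the C8-O4 bond, with C8 now the carboxyl carbon of acetic acid `CC(=O)O`, and the C7-C9 triple bond of diaminoacetylene `N[C:7]#[C:9]N`, where C7 and C9 each bear one amino group. Gas phase, electronic energies, barriers from the minimum at the reactant end of the path; the geometries come from B3LYP-D3(BJ)/def2-SVP. 71.4 kcal/mol at B3LYP/def2-SVP, 71.8 kcal/mol at B3LYP-D3(BJ)/def2-SVP: this step's barrier moves by +0.4 kcal/mol between the two. Eight of ten of the 87 steps of its class computed alike show a move between -0.6 kcal/mol and +0.7 kcal/mol, with a median of +0.1 kcal/mol: this step lies inside that span. The class's median move is small, +0.1 kcal/mol, so it is the allowance that counts; for a next step of this class computed alike, add the class's median to its barrier at B3LYP/def2-SVP and allow 0.7 kcal/mol either way for the barrier at B3LYP-D3(BJ)/def2-SVP: it held in eight of ten or more of these steps. This step's own barriers, 71.4 kcal/mol at B3LYP/def2-SVP and 71.8 kcal/mol at B3LYP-D3(BJ)/def2-SVP, differ by 0.4 kcal/mol; once the median is added the distance is 0.3 kcal/mol (the sum: 71.5 kcal/mol): within the allowance. The 87 steps counted include this step.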